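`CCC[C:3](=[CH2:8])[N-:2][N+:6]#[C:7]c1ccccc1>>CCC[C:3]1=[N:2][N:6]=[C:7](c2ccccc2)[CH2:8]1`

`FC(F)[C:3](=[CH2:8])[N-:2][N+:6]#[C:7]c1ccccc1>>FC(F)[C:3]1=[N:2][N:6]=[C:7](c2ccccc2)[CH2:8]1`

The two reactions shown share their class: either one, taken from left to right as drawn, is a 1,5-electrocyclisation of an N-vinyl nitrile imine.

The propyl member and the difluoromethyl member share one chain of atoms, C8, C3, N2, N6 and C7, with a phenyl group on C7. On the left-hand side this chain is open: C8 is a terminal methylene carbon double-bonded to C3, C3 is singly bonded to N2, N2 carries a formal negative charge, N6 carries a formal positive charge, and N6 is triply bonded to C7. The right-hand side of each reaction is a five-membered ring with no formal charges. Its ring atoms are C3, N2, N6, C7 and C8. The bond that the right-hand side has and the left-hand side lacks is C7-C8, a new bond that joins the two ends of the chain. No bond breaks. C3-C8 drops to a single bond, N2-C3 rises to a double bond, and C7-N6, triple on the left, is double on the right. The one group that is changed stands on C3: a propyl group in the propyl member, a difluoromethyl group in the difluoromethyl member. On both sides it sits directly on C3, an atom whose bonds to N2 and C8 change, and next to C8, one end of the new bond.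

Structures are not part of the comparison: reactants and products are those of B3LYP-D3(BJ)/def2-SVP, and so are the harmonic frequencies; a difference of 1.0 kcal/mol or less is too close to call; above that, the lower reaction energy is the more negative or less positive one; what is compared throughout is the reaction energy at B3LYP-D3(BJ)/def2-SVP in the gas phase; both reaction energies are defined alike: the difference between the reactant and the product, each at its lowest located minimum, with the left-hand side subtracted; each free energy is that of ideal gases at 1 atm and 298.15 K. Taken in electronic energy, the reaction energy is -40.0 kcal/mol in the propyl member's case and -38.7 kcal/mol in the difluoromethyl member's: a difference of 1.3 kcal/mol, and the propyl member lies lower. The propyl member's reaction energy in free energy amounts to -35.9 kcal/mol, the difluoromethyl member's to -35.1 kcal/mol; neither is named as the lower, since 0.8 kcal/mol is too close to call. The difluoromethyl member's reaction energy less the propyl member's equals the energy of an exchange on paper, in which the difluoromethyl member's reaction runs forwards and the propyl member's backwards. The propyl member's reaction energy shifts by +4.1 kcal/mol between electronic energy and free energy; the difluoromethyl member's shifts by +3.6 kcal/mol; that takes the difference from +1.3 kcal/mol to +0.8 kcal/mol: a change of 0.5 kcal/mol. Within the class (86 counted pairs from 59 reactions), one reaction energy shifts by 3.6 kcal/mol and a pair's difference by 0.3 kcal/mol (median sizes); in eight pairs out of ten the difference changes by 0.7 kcal/mol at most; ranking is possible in electronic energy for 54 pairs: in free energy the ranking comes out the same in 49, opposite in none, too close to call in 5; that count includes this pair. For one more pair from the class, carry the difference in electronic energy over unchanged; eight times out of ten the difference in free energy lies within 0.7 kcal/mol of that; the lower member stays the lower in 49 of 54 pairs that can be ranked; one reaction energy alone shifts by 3.6 kcal/mol in the median, at least double the 0.3 kcal/mol of a difference; the counts compare one setting with the other and give no verdict on the harmonic treatment. For this pair the rule is off by 0.5 kcal/mol, a miss within the 0.7 kcal/mol that covers eight pairs in ten; the ranking that can be given in electronic energy, with the propyl member lower, is too close to call in free energy.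

How often such an estimate holds was counted on some computed cases of the class; for further cases it may hold less often.

On the same geometries the more reliable ωB97M-V/def2-TZVP gives electronic reaction energies of -51.0 kcal/mol for the propyl member and -50.5 kcal/mol for the difluoromethyl member.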